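`Br[c:3]1o[cH:5][cH:2][cH:6]1.O=C[CH:9]=[CH2:8]`

Before any number is trusted, it has to be clear what the number belongs to. Start with the ring in which the bonds change: at the saddle point the reacting atoms C3, C6, C2, C5, C8 and C9 form a ring of six atoms, and its shape is endo, with the aldehyde carbonyl group s-cis to the C9-C8 double bond. The partners are `Br[c:3]1o[cH:5][cH:2][cH:6]1` and `O=C[CH:9]=[CH2:8]`. C3 carries the bromine and is joined to the ring oxygen; C5 is joined to that oxygen on its other side. C9 carries the aldehyde group, and C8 is the methylene end of the alkene.

What has to happen to reach `O=C[C@@H:9]1[C@@:3]2(Br)O[C@H:5]([CH:2]=[CH:6]2)[CH2:8]1`? Two bonds form. C3-C9 forms, and C5-C8 forms. C3-C6 drops to a single bond, and C2-C5 drops to a single bond. C6-C2 rises to a double bond. C9-C8 drops to a single bond. The whole change reads `Br[c:3]1o[cH:5][cH:2][cH:6]1.O=C[CH:9]=[CH2:8]>>O=C[C@@H:9]1[C@@:3]2(Br)O[C@H:5]([CH:2]=[CH:6]2)[CH2:8]1`.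

Where do the structures come from? The saddle point and the minima on both sides were optimised at B3LYP-D3(BJ)/def2-SVP in the gas phase; each further level is a single point on those structures.

What does a barrier mean in what comes next? The convention must be fixed: energies are given in electronic energy at B3LYP-D3(BJ)/def2-SVP in the gas phase, unless something else is named, and a barrier is counted from the separated molecules.

Two things are open. What does the same method with the def2-TZVP basis do to the barrier? What does a change of method with the basis kept do to it?

Take the basis set to begin with. Here the calculation finds that in electronic energy in the gas phase, the change from B3LYP-D3(BJ)/def2-SVP to B3LYP-D3(BJ)/def2-TZVP//B3LYP-D3(BJ)/def2-SVP raises the barrier, counted from the separated molecules, by 3.7 kcal/mol.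

Then the other method. For this saddle point, in electronic energy in the gas phase, the change from B3LYP-D3(BJ)/def2-SVP to PBE0-D3(BJ)/def2-SVP//B3LYP-D3(BJ)/def2-SVP lowers the barrier, counted from the separated molecules, by 2.9 kcal/mol.

How high, then, is the barrier itself at each of these three levels? Set out in that order of levels, keeping the structures of the saddle point and of the minima on both sides as B3LYP-D3(BJ)/def2-SVP gave them, the barrier in electronic energy above the separated molecules in the gas phase is 11.7 kcal/mol at B3LYP-D3(BJ)/def2-SVP, 15.4 kcal/mol at B3LYP-D3(BJ)/def2-TZVP and 8.8 kcal/mol at PBE0-D3(BJ)/def2-SVP.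

And what of the energy between the two sides? At the geometry's own level the computed result is a reaction energy in electronic energy between the separate, relaxed molecules of the two sides at B3LYP-D3(BJ)/def2-SVP in the gas phase that comes to -11.2 kcal/mol. With the def2-TZVP basis the single points give a reaction energy in electronic energy between the separate, relaxed molecules of the two sides at B3LYP-D3(BJ)/def2-TZVP//B3LYP-D3(BJ)/def2-SVP in the gas phase that comes to -6.4 kcal/mol. The remaining level yields a reaction energy in electronic energy between the separate, relaxed molecules of the two sides at PBE0-D3(BJ)/def2-SVP//B3LYP-D3(BJ)/def2-SVP in the gas phase that comes to -20.1 kcal/mol. Outside that comparison, ωB97M-V/def2-TZVP, which benchmarks usually find more accurate, gives this step a barrier of 17.4 kcal/mol and a reaction energy of -15.7 kcal/mol on the same geometries.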